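The reaction as drawn is `CC(C)/[C:1](C)=[S+:8]/[O-:5].FC(F)(F)[C:4]#[CH:2]>>CC(C)[C@:1]1(C)[S:8][O:5][CH:2]=[C:4]1C(F)(F)F`. C1 carries a methyl and an isopropyl group and is double-bonded to S8, which carries O5. In the alkyne, C4 carries the trifluoromethyl group and C2 carries a hydrogen.

The step drawn here, read from left to right, is a 1,3-dipolar cycloaddition of a sulfine (a thiocarbonyl oxide) to an alkyne.

Which bonds change? C1-C4 and O5-C2 are the new bonds. C1-S8 drops to a single bond, and C4-C2 drops to a double bond. The product holds a five-membered ring.

How hard should that be? The forecaster reasoned that the trifluoromethyl group would make the alkyne a better partner for the oxygen end of the dipole. It expected the approach of the alkyne to C1 to cost some energy. The forecaster thought that sulfines would be sluggish dipoles, and it reasoned that the activated alkyne would offset part of that.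

And how much energy should the step release? The forecaster reasoned that two new bonds would be made at the expense of the alkyne pi bond and the weak carbon-sulfur pi bond. It expected a clearly exothermic step, tempered by the quaternary centre at C1 and the sulfur-oxygen bond kept in the ring.

How high is the barrier, then? Energies are given in electronic energy at ωB97M-V/def2-TZVP//B3LYP-D3(BJ)/def2-SVP in the gas phase, unless something else is named, and a barrier is counted from the separated molecules. The calculation puts the saddle point at a 19.5 kcal/mol barrier in electronic energy above the separated molecules at ωB97M-V/def2-TZVP//B3LYP-D3(BJ)/def2-SVP in the gas phase. The blind forecast of 18.0 kcal/mol for the barrier in electronic energy above the separated molecules at ωB97M-V/def2-TZVP//B3LYP-D3(BJ)/def2-SVP in the gas phase came out 1.5 kcal/mol too low, which counts as a hit.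

What happens to that figure in other kinds of energy? The first stop is a 20.8 kcal/mol barrier in electronic energy with zero-point energy above the separated molecules at ωB97M-V/def2-TZVP//B3LYP-D3(BJ)/def2-SVP in the gas phase. Next comes a 20.1 kcal/mol barrier in enthalpy above the separated molecules at ωB97M-V/def2-TZVP//B3LYP-D3(BJ)/def2-SVP in the gas phase. The harmonic treatment brings a 34.4 kcal/mol barrier in free energy (harmonic, 1 atm) above the separated molecules at ωB97M-V/def2-TZVP//B3LYP-D3(BJ)/def2-SVP in the gas phase. The treatment of the low modes brings a 34.6 kcal/mol barrier in free energy (low modes after Grimme, 1 atm) above the separated molecules at ωB97M-V/def2-TZVP//B3LYP-D3(BJ)/def2-SVP in the gas phase.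

The standard state of a free energy for dissolved molecules is unit concentration on the molar scale, in place of unit pressure. On that scale the harmonic treatment brings a 32.5 kcal/mol barrier in free energy (harmonic, 1 M) above the separated molecules at ωB97M-V/def2-TZVP//B3LYP-D3(BJ)/def2-SVP in the gas phase. Its low-mode counterpart is a 32.7 kcal/mol barrier in free energy (low modes after Grimme, 1 M) above the separated molecules at ωB97M-V/def2-TZVP//B3LYP-D3(BJ)/def2-SVP in the gas phase.

Where does the count start? The two partners also form a complex, and that complex is a zero of its own. The calculation has a 25.0 kcal/mol barrier in electronic energy above the complex of the two partners at ωB97M-V/def2-TZVP//B3LYP-D3(BJ)/def2-SVP in the gas phase. The same zero also carries a 27.2 kcal/mol barrier in free energy (low modes after Grimme, 1 atm) above the complex of the two partners at ωB97M-V/def2-TZVP//B3LYP-D3(BJ)/def2-SVP in the gas phase. Counted from the complex of the two partners the barrier in electronic energy at B3LYP-D3(BJ)/def2-SVP in the gas phase is 9.5 kcal/mol higher than counted from the separated molecules. One caution: in a basis of this size each partner borrows the other's basis functions once the two are close, which lowers the complex and the transition state by a few kcal/mol against the separated molecules (basis-set superposition).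

Where does the step lead? The path ends with a -50.6 kcal/mol reaction energy in electronic energy between the minima at the two ends of the path at ωB97M-V/def2-TZVP//B3LYP-D3(BJ)/def2-SVP in the gas phase. Its geometry method gives a -59.6 kcal/mol reaction energy in electronic energy between the minima at the two ends of the path at B3LYP-D3(BJ)/def2-SVP in the gas phase. The step as a whole has a -56.1 kcal/mol reaction energy in electronic energy between the separate, relaxed molecules of the two sides at ωB97M-V/def2-TZVP//B3LYP-D3(BJ)/def2-SVP in the gas phase. The blind forecast of -36.0 kcal/mol for the reaction energy in electronic energy between the separate, relaxed molecules of the two sides at ωB97M-V/def2-TZVP//B3LYP-D3(BJ)/def2-SVP in the gas phase came out 20.1 kcal/mol too high.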